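`CC(C)(OC(F)(F)F)[CH:7]=[O+:8][BH3-:3]`

How far along its path does the saddle point lie when H3 passes from B3 to C7?

Start with the bonds to make and break, as they stand in `CC(C)(OC(F)(F)F)[CH:7]=[O+:8][BH3-:3]>>CC(C)(OC(F)(F)F)[CH2:7][O:8][BH2:3]`: H3-C7 forms and B3-H3 breaks. As drawn, from left to right, this step is a hydride shift from boron to carbon in the Lewis adduct of a borane and a carbonyl compound.

Let us read the left side atom by atom. The reactant is `[BH3-:3][O+:8]=[CH:7]C(C)(C)OC(F)(F)F`. B3 carries three hydrogens, H3 and two others, and it is bonded to O8. B3 bears the formal negative charge. O8 bears the formal positive charge and is joined to C7 by a double bond. So O8 stands between the atom that gives up H3 and the atom that receives it, and the chain of reacting atoms runs H3, B3, O8, C7.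

Now look at what sits on C7. It carries one hydrogen of its own and one carbon neighbour. That neighbour has no hydrogen on it: it bears two methyl groups and an oxygen, and that oxygen carries a trifluoromethyl group. The oxygen of this group is therefore attached to the carbon next to C7, and C7 itself has no such oxygen on it. The three fluorine atoms all sit on the trifluoromethyl carbon.

Turn to the right side, which is `[BH2:3][O:8][CH2:7]C(C)(C)OC(F)(F)F`. C7 now carries two hydrogens, its own and the former H3. C7-O8 drops to a single bond. B3 has two hydrogens left and is still bonded to O8, and B3-O8 is drawn as a single bond on both sides. Neither B3 nor O8 bears a formal charge in this structure. The two methyl groups and the trifluoromethyl group stand on the same atoms as they did on the left side.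

Read from left to right, then, the drawing says this of the reacting atoms: H3 leaves B3 and arrives on C7, the link between C7 and O8 becomes a single bond, and the formal charges on B3 and O8 are gone.

How far a bond has come means the share that it has made of its change in Wiberg bond order between the path's two ends; energies are electronic, at B3LYP-D3(BJ)/def2-SVP, in the gas phase, counted from the minimum at the reactant end of the path. 14.0 kcal/mol is the barrier, -42.3 kcal/mol the reaction energy. The saddle point has H3-C7 at 2.10 Å (bond order 0.06) and B3-H3 at 1.24 Å (bond order 0.88). At the saddle point the two forming and breaking bonds have come 8% of their way on the mean; its class, 238 steps computed alike, has a median of 9%, with eight of ten from 5% to 13%: this step lies inside that span. Up to a reaction energy of -37.7 kcal/mol, their median, these steps make up the more downhill half, with saddle points at a median of 11%; the other half at 8%: 3 points apart, the more downhill half the further along, but step by step the tie is weak (a correlation of -0.25 between reaction energy and progress; short of -0.50): in this class the two halves do not part clearly; this step is of the more downhill half. Its class beside two others computed alike, in the order of their median reaction energies; each gives that median and the median of how far the bonds have come at the saddle points: this step's class, 238 steps: -37.7 kcal/mol, 9%; an uncatalysed four-centre hydrosilylation of carbon dioxide, 44 steps: -12.1 kcal/mol, 49%; a 1,5-electrocyclisation of a vinyldiazo compound to a 3H-pyrazole, 81 steps: -4.2 kcal/mol, 41%. On a next step of this step's class allow for 4 points to either side of the class's median: eight of ten or more of its steps lie within that. At the more reliable ωB97M-V/def2-TZVP the median reaction energy for the 1,5-electrocyclisation of a vinyldiazo compound to a 3H-pyrazole would be about -11 kcal/mol in place of -4.2 kcal/mol.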